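`N#C[N:5]=[C:4]=[N:6]C#N.C[C:7](=[O:10])[OH:9]`

Both reactions use the same acid, `C[C:7](=[O:10])[OH:9]`, and the same set of reacting atoms. The carbonyl oxygen O10 binds the central carbon C4, and H9 moves from the hydroxyl oxygen O9 to N5. Two bonds form, N5-H9 and C4-O10, and one breaks, O9-H9, all in the same step.

The cyano member is drawn as `N#C[N:5]=[C:4]=[N:6]C#N.C[C:7](=[O:10])[OH:9]>>C[C:7]([O:10]/[C:4]([NH:5]C#N)=[N:6]\C#N)=[O:9]`, and the cyanomethyl member as `N#CC[N:5]=[C:4]=[N:6]CC#N.C[C:7](=[O:10])[OH:9]>>C[C:7]([O:10]/[C:4]([NH:5]CC#N)=[N:6]\CC#N)=[O:9]`. What differs is the group on N5. In the cyano member, a cyano group stands directly on N5, an atom that gains a bond in this step. In the cyanomethyl member, a methylene stands between N5 and the cyano group. N5 is itself next to C4, the atom that takes up O10, and the drawings carry the same group on N6. Does this methylene touch the barrier? Which of the three bonds answers to it at the transition state, and what happens to the charges on the reacting atoms?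

The barrier comes first. Read every energy as electronic energy at ωB97M-V/def2-TZVP on geometries from B3LYP-D3(BJ)/def2-SVP in the gas phase unless the sentence names something else, and every barrier as measured from the complex of the two partners. In the calculation, from the cyano member to the cyanomethyl member the barrier in electronic energy above the complex of the two partners at ωB97M-V/def2-TZVP//B3LYP-D3(BJ)/def2-SVP in the gas phase goes up by 4.4 kcal/mol, from 12.6 kcal/mol to 17.0 kcal/mol.

How far have the bonds come at the transition state? Bond orders are Wiberg bond orders in the IAO basis and charges are IAO charges, at B3LYP-D3(BJ)/def2-SVP. The transition state is early in both members. The group stands on N5. The bond to ask about now is N5-H9. The share of its change in bond order that N5-H9 has made at the transition state of the cyanomethyl member, 34%, is larger than that at the transition state of the cyano member, 17%. At N5 itself, the charge on N5 at the transition state of the cyanomethyl member, -0.38 e, is more negative than that at the transition state of the cyano member, -0.35 e.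

The hydrogen arriving at N5 comes from O9. What then of O9-H9, the one bond that breaks? The share of its change in bond order that O9-H9 has made at the transition state of the cyano member, 9%, is smaller than that at the transition state of the cyanomethyl member, 33%. On the migrating hydrogen, the charge on H9 at the transition state of the cyano member, 0.35 e, is more positive than that at the transition state of the cyanomethyl member, 0.32 e. On the oxygen it departs from, the charge on O9 at the transition state of the cyano member, -0.42 e, and that at the transition state of the cyanomethyl member, -0.44 e, are about the same. How do the two bonds to H9 stand against each other in the cyanomethyl member? N5-H9 and O9-H9 are about equally far along at the transition state of the cyanomethyl member.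

That leaves C4-O10, the new bond to the central carbon. How far has it come? The share of its change in bond order that C4-O10 has made at the transition state of the cyanomethyl member, 41%, is larger than that at the transition state of the cyano member, 31%. Within the cyano member, at the transition state of the cyano member, O9-H9 is less advanced than C4-O10.

Where does the step end for each of the two? The reaction energy in electronic energy between the minima at the two ends of the path at ωB97M-V/def2-TZVP//B3LYP-D3(BJ)/def2-SVP in the gas phase for the cyano member, -16.3 kcal/mol, is lower than that for the cyanomethyl member, -13.9 kcal/mol.

What charge sits on C4, the atom that takes up O10? The charge on C4 at the transition state of the cyano member, 0.46 e, is more positive than that at the transition state of the cyanomethyl member, 0.42 e. Does the barrier go along with the charge on C4 in this pair?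

In this pair the lower barrier in electronic energy above the complex of the two partners at ωB97M-V/def2-TZVP//B3LYP-D3(BJ)/def2-SVP in the gas phase goes with the more positive charge on C4 at the transition state.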